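In the ylide `C/[N+:5]([CH2-:6])=[CH:7]\C`, a methyl group sits on N5, C7 carries a methyl group and one hydrogen, and C6 is a methylene end with two hydrogens. In the alkyne `COC(=O)C[C:9]#[CH:1]`, C1 is the terminal carbon with one hydrogen, and C9 carries a methylene group joined to the carbonyl carbon of a methyl ester. The product as drawn is `COC(=O)C[C:9]1=[CH:1][CH2:6][N:5](C)[C@H:7]1C`. The step drawn here, read from left to right, is a 1,3-dipolar cycloaddition of an azomethine ylide to an alkyne. The ylide bears a formal positive charge on N5 and a formal negative charge on C6, and N5 is double-bonded to C7. On the product side there are two new bonds: C7-C9 forms between the methyl-bearing carbon of the ylide and the substituted alkyne carbon, and C6-C1 forms between the methylene end and the terminal alkyne carbon. C7-N5 drops to a single bond, and C9-C1, a triple bond in the alkyne, drops to a double bond. The product is a neutral five-membered ring of N5, C6, C1, C9 and C7. C7 is a stereocentre there, bonded to N5, C9, its methyl group and one hydrogen. A reaction energy is the difference between the separate, relaxed molecules of the two sides; the energies are electronic, in the gas phase; only the level of the energy changes: the geometries are those of B3LYP-D3(BJ)/def2-SVP. This step's reaction energy reads -84.3 kcal/mol at B3LYP/def2-SVP and -91.8 kcal/mol at B3LYP-D3(BJ)/def2-SVP; the shift is -7.5 kcal/mol. In this class, with 482 steps counted, the shift has its median at -7.4 kcal/mol; -9.2 kcal/mol to -6.0 kcal/mol holds eight of ten; this step, one of those counted, lies inside that span. With a further step of this class in hand, the estimate of the reaction energy at B3LYP-D3(BJ)/def2-SVP is the value at B3LYP/def2-SVP less 7.4 kcal/mol; the margin is 1.8 kcal/mol, that span's farthest reach from its median; that margin is on the change of level alone. On this step: -84.3 kcal/mol less 7.4 kcal/mol gives -91.7 kcal/mol; at B3LYP-D3(BJ)/def2-SVP the calculation gives -91.8 kcal/mol; 0.1 kcal/mol apart, inside the margin.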